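Start with the reaction as drawn: `[CH2:6]=[S+:1][O-:3].C[C:4](C)=[CH:7]C=O>>C[C:4]1(C)[CH2:6][S:1][O:3][C@@H:7]1C=O`. What do you see on the reacting atoms? C4 carries two methyl groups, and C7 carries a hydrogen and a formyl group. At the other end of the reacting set, C6 is a methylene end on S1, and S1 carries O3. Two bonds form: C6-C4 and O3-C7. C4-C7 drops to a single bond, and so does C6-S1. The product ring holds five atoms: C4, C6, S1, O3 and C7.

Now make one change. The partner becomes `C[C:4](C)=[CH:7]c1cccnc1`, with a 3-pyridyl group on C7 in place of the formyl group. Where does that put the change? Directly on an atom that gains a bond, and next to C4, which gains the other new bond. You now have three questions. What happens to the barrier? Does the new bond on C7 respond? Does the one next to it?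

Take the convention for the energies: barriers are counted from the separated molecules; unless something else is named they are given in electronic energy, in the gas phase, at ωB97M-V/def2-TZVP//B3LYP-D3(BJ)/def2-SVP. In the calculation, going from the formyl member to the 3-pyridyl member raises the barrier in electronic energy above the separated molecules at ωB97M-V/def2-TZVP//B3LYP-D3(BJ)/def2-SVP in the gas phase by 1.8 kcal/mol, from 21.2 kcal/mol to 23.0 kcal/mol.

Now look at each transition state. In the formyl member the reacting atoms form a ring of five atoms, exo and s-cis; in the 3-pyridyl member they form a ring of five atoms, exo. To follow the bonds you need one term: by bond order is meant the Wiberg bond order in the IAO basis, at B3LYP-D3(BJ)/def2-SVP.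

Begin at the changed atom. How far has O3-C7 come? The two members are about the same in the O3-C7 distance and the share of its change in bond order that O3-C7 has made, all at the transition state.

Then move one atom along. What about C6-C4? C6-C4 at the transition state of the formyl member, 2.01 Å, is shorter than that bond at the transition state of the 3-pyridyl member, 2.11 Å, and the share of its change in bond order that C6-C4 has made at the transition state of the 3-pyridyl member, 44%, is smaller than that at the transition state of the formyl member, 51%.

Which bond is further along inside each member? At the transition state of the formyl member, O3-C7 is less advanced than C6-C4, and at the transition state of the 3-pyridyl member, O3-C7 is less advanced than C6-C4. Where on the path do these saddle points stand? The transition state is early in both members.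

Where does the step end? The calculation finds that the reaction energy in electronic energy between the separate, relaxed molecules of the two sides at ωB97M-V/def2-TZVP//B3LYP-D3(BJ)/def2-SVP in the gas phase for the formyl member, -31.2 kcal/mol, is higher than that for the 3-pyridyl member, -36.0 kcal/mol. A second pair of barriers comes from the geometry calculations, where the barrier in electronic energy above the separated molecules at B3LYP-D3(BJ)/def2-SVP in the gas phase for the 3-pyridyl member, 10.8 kcal/mol, is higher than that for the formyl member, 9.6 kcal/mol.

And the C6-C4 distance at the transition state, beside the barrier?

In this pair the lower barrier in electronic energy above the separated molecules at ωB97M-V/def2-TZVP//B3LYP-D3(BJ)/def2-SVP in the gas phase goes with the shorter C6-C4 distance at the transition state.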